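`CC(=O)N(C)[C:1]1=[CH:2][C@H:8]2O[C@@H:4]1[CH:7]=[CH:3]2`

What does this step do to its molecule, and how far can I carry its numbers over to a further step?

Look at what the drawing puts on the reacting atoms: C1 carries a nitrogen with a methyl group and an acetyl group, while C2, C4 and C8 each carry one hydrogen. The step as drawn is `CC(=O)N(C)[C:1]1=[CH:2][C@H:8]2O[C@@H:4]1[CH:7]=[CH:3]2>>CC(=O)N(C)[C:1]#[CH:2].o1[cH:8][cH:3][cH:7][cH:4]1`. The step drawn here, read from left to right, is a retro-Diels-Alder loss of an alkyne from a 7-oxanorbornadiene to a furan.

In the bicyclic reactant, three bridges join the bridgehead carbons C4 and C8: the ring oxygen, the C1-C2 double bond and the C3-C7 double bond. Two bonds break, C8-C2 and C4-C1, and no bond forms between atoms that were unbonded. The C1-C2 bridge leaves as the alkyne `[CH:2]#[C:1]N(C)C(C)=O`, in which C1-C2 is a triple bond and C2 is the terminal carbon. The other product is furan, `[cH:7]1[cH:3][cH:8]o[cH:4]1`, a five-membered ring that contains the oxygen of the former bridge. C4 and C8 are its two ring carbons next to that oxygen. In furan drawn with alternating bonds, C8-C3 and C7-C4 gain double-bond character and C3-C7 drops to a single bond.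

The geometries, the harmonic frequencies and the energies all come from one level, B3LYP-D3(BJ)/def2-SVP in the gas phase; both reaction energies are differences between the separate, relaxed molecules of the two sides, product side less reactant side; the class is one in which one molecule becomes two; 298.15 K, every species an ideal gas at 1 atm. A correction of -17.3 kcal/mol leads from this step's reaction energy of 14.5 kcal/mol in electronic energy to -2.8 kcal/mol in free energy. -14.7 kcal/mol is the entropy term by itself: splitting one molecule into two trades vibration for translation and rotation; beside the entropy term stands -2.6 kcal/mol of zero-point energy and thermal enthalpy. Over 8,144 computed steps of every class in which one molecule becomes two (up to 24 non-hydrogen atoms), -15.1 kcal/mol is the median correction, and from -17.1 kcal/mol to -13.3 kcal/mol lie four in five; without a class to go by, the estimate is the electronic reaction energy less 15.1 kcal/mol, give or take 2.0 kcal/mol. That margin comes from the steps counted, most of which lose a small molecule, and does not hold for every class: many steps that split a molecule take off about 18 kcal/mol. Among 242 counted steps of this class the median correction is -15.6 kcal/mol; -17.3 kcal/mol to -14.8 kcal/mol holds four in five; this step lies at the lower end of that range. With the class known, take 15.6 kcal/mol off a further step's electronic reaction energy to get the one in free energy, with a margin of 1.7 kcal/mol, as far as that range reaches from the median; neither margin says how accurate a reaction energy is at this level: each measures the spread of the correction. On this step, by the count of molecules alone, 14.5 kcal/mol less 15.1 kcal/mol gives -0.6 kcal/mol, 2.2 kcal/mol from the computed -2.8 kcal/mol: outside the count's margin of 2.0 kcal/mol. The class's rule on this step: 14.5 kcal/mol less 15.6 kcal/mol gives -1.1 kcal/mol, 1.7 kcal/mol from the computed -2.8 kcal/mol, inside the class's margin of 1.7 kcal/mol; on this step the class's rule is the closer of the two.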